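Start with the two partners side by side and every bond still as drawn. One is `Br[C:5]#[N+:1][O-:4]`, a chain of three reacting atoms: C5 carries the bromine and is drawn with a triple bond to N1, N1 bears the formal positive charge, and O4 at the end bears the formal negative one. The other is `CO/[CH:7]=[CH:8]\C`, an alkene in which C7 carries the methoxy group and C8 the methyl group, the two groups on the same side of the double bond. The product is `CO[C@@H:7]1[C:5](Br)=[N:1][O:4][C@@H:8]1C`, a ring of five atoms as drawn.

Reading the two drawings against each other gives the list of changes. C5-C7 forms and O4-C8 forms; these two new bonds close the ring. The C5-N1 bond drops to a double bond, and C7-C8 drops to a single bond. The methoxy group ends up next to the carbon with the bromine, and the methyl group next to the ring oxygen.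

What a chemist wants to know from here is plain enough. How high is the climb? Where on the way does the top lie? Do the two new bonds close in one go, or does one end of the chain attach while the other waits?

Two conventions are needed to follow the path. For the energies, unless something else is named, an energy here is an electronic energy at B3LYP-D3(BJ)/def2-SVP in the gas phase, and a barrier is counted from the complex of the two partners. For the bonds, by bond order is meant the Wiberg bond order in the IAO basis, by charge the IAO charge.

Now to the path itself, beginning near the reactant end. The things to look at there are the two gaps, from C5 across to C7 and from O4 across to C8, and the energy that goes with them. In the calculation, 4% into the stretch of the path in which the bonds change, the electronic energy at B3LYP-D3(BJ)/def2-SVP in the gas phase stands at 9.3 kcal/mol above the complex of the two partners; C5-C7 is 2.64 Å long (bond order 0.06), O4-C8 is 2.58 Å long (0.06).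

Next comes the question of the top. Along the computed path, the transition state lies at 30% of the stretch of the path in which the bonds change. The height at that place comes out as a barrier of 13.1 kcal/mol in electronic energy above the complex of the two partners at B3LYP-D3(BJ)/def2-SVP in the gas phase. A single-point energy on the same geometries yields a barrier of 17.6 kcal/mol in electronic energy above the complex of the two partners at ωB97M-V/def2-TZVP//B3LYP-D3(BJ)/def2-SVP in the gas phase.

Beyond the top, the place to look is the product side, where the same two distances and their bond orders tell how the ring stands. The optimised path shows that 75% into the stretch of the path in which the bonds change, the electronic energy at B3LYP-D3(BJ)/def2-SVP in the gas phase stands at 9.7 kcal/mol below the complex of the two partners; C5-C7 is 1.86 Å long (bond order 0.76), O4-C8 is 1.82 Å long (0.69).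

That leaves the question of timing between the carbon end and the oxygen end of the three-atom chain. Each new bond has its own marker along the way. For the carbon end, C5-C7 reaches half of its change at 49% of the stretch of the path in which the bonds change. For the oxygen end, O4-C8 reaches half of its change at 52% of that stretch. As for the sequence, along the path C5-C7 and O4-C8 change together.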